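`C[CH:1]1[CH2:2][C:4](=C=O)[NH:8][CH2:5]1`

Two ring bonds have to go: C1-C5 breaks and C2-C4 breaks. Nothing new forms between the pieces. Read the starting material, `C[CH:1]1[CH2:2][C:4](=C=O)[NH:8][CH2:5]1`, atom by atom. C1 carries the methyl group and is joined to C2 on one side and to C5 on the other. C2 is joined to C4, the ring carbon that bears the ketene unit. C4 is joined to N8, and N8 is joined to C5, which closes the five-membered ring.

Once both bonds are gone, C1 and C2 leave as propene, `[CH2:2]=[CH:1]C`; C1-C2 rises to a double bond. The other three ring atoms stay in one chain, `[O-]C#[C:4][NH+:8]=[CH2:5]`, drawn with a positive nitrogen and a negative oxygen; C5-N8 rises to a double bond, the ketene C=C bond at C4 rises to a triple bond, and the C=O bond drops to a single bond. At the saddle point the reacting atoms form a ring of five atoms.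

So a neutral ring splits into an alkene and a fragment drawn with separated charges. How high is the barrier for that, and how does the number move when the level is changed while the structures are kept? The saddle point and the minima on both sides were optimised at B3LYP-D3(BJ)/def2-SVP, and the other levels are single points on those structures. A word on conventions comes next: what follows is electronic energy at B3LYP-D3(BJ)/def2-SVP in the gas phase wherever nothing else is named, with each barrier counted from the minimum at the reactant end of the path.

At the geometry's own level the calculation gives a barrier in electronic energy above the minimum at the reactant end of the path at B3LYP-D3(BJ)/def2-SVP in the gas phase that comes to 60.0 kcal/mol. The step itself comes out with a 53.5 kcal/mol reaction energy in electronic energy between the minima at the two ends of the path at B3LYP-D3(BJ)/def2-SVP in the gas phase.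

What happens with the same basis set and the dispersion term left off? The calculation gives a barrier in electronic energy above the minimum at the reactant end of the path at B3LYP/def2-SVP//B3LYP-D3(BJ)/def2-SVP in the gas phase that comes to 61.3 kcal/mol. Against the starting level, going from B3LYP-D3(BJ)/def2-SVP to B3LYP/def2-SVP//B3LYP-D3(BJ)/def2-SVP, in electronic energy in the gas phase, raises the barrier, counted from the minimum at the reactant end of the path, by 1.3 kcal/mol. The energy of the step is now a 52.7 kcal/mol reaction energy in electronic energy between the minima at the two ends of the path at B3LYP/def2-SVP//B3LYP-D3(BJ)/def2-SVP in the gas phase.

Two further single points remain to be gone through. For the next one the calculation gives a barrier in electronic energy above the minimum at the reactant end of the path at M06-2X/def2-TZVP//B3LYP-D3(BJ)/def2-SVP in the gas phase that comes to 67.6 kcal/mol. In terms of the shift, going from B3LYP-D3(BJ)/def2-SVP to M06-2X/def2-TZVP//B3LYP-D3(BJ)/def2-SVP, in electronic energy in the gas phase, raises the barrier, counted from the minimum at the reactant end of the path, by 7.6 kcal/mol. For the step the calculation gives a 59.3 kcal/mol reaction energy in electronic energy between the minima at the two ends of the path at M06-2X/def2-TZVP//B3LYP-D3(BJ)/def2-SVP in the gas phase.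

One single point is still open. For the step the calculation gives a 63.7 kcal/mol reaction energy in electronic energy between the minima at the two ends of the path at ωB97M-V/def2-TZVP//B3LYP-D3(BJ)/def2-SVP in the gas phase. For the climb it gives a barrier in electronic energy above the minimum at the reactant end of the path at ωB97M-V/def2-TZVP//B3LYP-D3(BJ)/def2-SVP in the gas phase that comes to 71.4 kcal/mol. Set against the geometry's own level, going from B3LYP-D3(BJ)/def2-SVP to ωB97M-V/def2-TZVP//B3LYP-D3(BJ)/def2-SVP, in electronic energy in the gas phase, raises the barrier, counted from the minimum at the reactant end of the path, by 11.3 kcal/mol.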